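`Fc1ccc([C:8]#[N+:1][O-:5])cc1.C[C:2]#[CH:6]>>C[c:2]1[c:8](-c2ccc(F)cc2)[n:1][o:5][cH:6]1`

`Fc1ccc([C:8]#[N+:1][O-:5])cc1.CS[C:2]#[CH:6]>>CS[c:2]1[c:8](-c2ccc(F)cc2)[n:1][o:5][cH:6]1`

The two reactions shown share their class: either one, taken from left to right as drawn, is a 1,3-dipolar cycloaddition of a nitrile oxide to an alkyne.

The single change between the two structures lies on C2 of the alkyne: the methyl member has a methyl group there, and the methylthio member has a methylthio group, attached to C2 through its sulfur. On the left-hand side of each reaction stand two molecules. One is the nitrile oxide, the same in both members, with a fluorophenyl ring on C8, a chain running from C8 through N1 to O5, a formal plus charge on N1 and a formal minus charge on O5. The other is the terminal alkyne, with C2 triple-bonded to C6 and a hydrogen on C6. On the right-hand side of each stands one molecule, a five-membered ring running C2, C8, N1, O5, C6, and the formal charges are gone. The right-hand side has two new bonds, C8-C2 and O5-C6. C8-N1 and C2-C6 are triple bonds on the left-hand side and ring bonds on the right-hand side. The changed group sits directly on C2 on both sides, an atom whose bonds change: on the left-hand side it is on an alkyne carbon, and on the right-hand side it is on a ring carbon, at one end of the new bond C8-C2.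

Lower means further towards the negative; at 1.0 kcal/mol or less apart, two reaction energies are too close to call; the four numbers rest on the structures optimised at B3LYP-D3(BJ)/def2-SVP, on which the harmonic frequencies are computed at the same level; neither the level nor the medium changes: each number is a reaction energy at B3LYP-D3(BJ)/def2-SVP in the gas phase; for both members the reaction energy is taken between the separate, relaxed molecules of the two sides, right-hand side less left-hand side; the conditions behind a free energy are an ideal gas at 1 atm for each molecule, and 298.15 K; where two molecules become one, the free motion of two is traded for vibration in one, and the entropy so lost puts the reaction energy in free energy above the electronic one.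

For the reaction energy in electronic energy the calculation returns -78.0 kcal/mol for the methyl member and -80.4 kcal/mol for the methylthio member: a difference of 2.4 kcal/mol, and the methylthio member lies lower.

Taken in free energy, the reaction energy is -60.6 kcal/mol in the methyl member's case and -62.1 kcal/mol in the methylthio member's: the methylthio member is lower in reaction energy by 1.5 kcal/mol.

The methylthio member's reaction energy less the methyl member's equals the energy of an exchange on paper, in which the methylthio member's reaction runs forwards and the methyl member's backwards.

The step from electronic energy to free energy changes the reaction energy of the methyl member by +17.4 kcal/mol and that of the methylthio member by +18.3 kcal/mol; the difference reads -2.4 kcal/mol in electronic energy and -1.5 kcal/mol in free energy and so changes by 0.9 kcal/mol.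

Within the class (101 counted pairs from 82 reactions), 0.8 kcal/mol is the median size of a difference's change, 17.8 kcal/mol that of a reaction energy's shift; in eight pairs out of ten the change is 1.6 kcal/mol or less; for the 61 pairs that can be ranked in electronic energy, the ranking in free energy is the same in 52, reversed in none and too close to call in 9; this pair is part of that count.

If a further pair from the class is to be judged, the difference in electronic energy is kept as the estimate in free energy, with 1.6 kcal/mol either way covering eight cases out of ten; in 52 of the 61 ranked pairs the lower member stays the same; for a single reaction energy the median shift is 17.8 kcal/mol, two times the difference's 0.8 kcal/mol or more; the counts compare one setting with the other and give no verdict on the harmonic treatment.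

Held against that rule, this pair's difference changes by 0.9 kcal/mol, within the rule's 1.6 kcal/mol; the ranking is the same both times: the methylthio member lies lower in electronic energy and in free energy.

How often such an estimate holds was counted on some computed cases of the class; for further cases it may hold less often.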